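A: Here is the step as drawn: `c1coc([N+:4](=[CH2:7])[CH-:6][C:10]2=[C:5]([CH3:2])CCC2)c1>>c1coc([N:4]([CH3:7])/[CH:6]=[C:10]2/CCC[C:5]2=[CH2:2])c1`. H2-C7 has to form and H2-C2 has to break.

B: Does the drawing show more?

A: C2-C5 rises to a double bond and C10-C6 rises to a double bond. C5-C10 drops to a single bond and N4-C7 drops to a single bond. N4 carries a positive and C6 a negative formal charge in the reactant; neither carries one in the product. As drawn, from left to right, this step is a [1,6] shift of hydrogen from a methyl group, cis to the dipole on the far carbon of the vinyl group, to the methylene end of a vinyl azomethine ylide, giving an N-methyl-1-aminodiene.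

B: Where was the saddle point located?

A: The saddle point and the minima on both sides were optimised at B3LYP-D3(BJ)/def2-SVP in the gas phase. Every other level is a single point on those structures.

B: Two questions stand open, then. How high is the barrier for moving H2 at each level, and how far does each level lie from the level of the geometry?

A: Take the differences before the barriers. Unless something else is named, an energy here is an electronic energy at B3LYP-D3(BJ)/def2-SVP in the gas phase and a barrier is counted from the reactant at its lowest located minimum. We go through the levels by name, one functional after another. From B3LYP-D3(BJ)/def2-SVP to B3LYP/6-31G(d)//B3LYP-D3(BJ)/def2-SVP the barrier, counted from the reactant at its lowest located minimum, moves by 0.7 kcal/mol: the two values count as about the same; both barriers are in electronic energy in the gas phase.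

B: And with a different functional on the same basis set?

A: From B3LYP-D3(BJ)/def2-SVP to PBE0-D3(BJ)/def2-SVP//B3LYP-D3(BJ)/def2-SVP the barrier, counted from the reactant at its lowest located minimum, falls by 1.2 kcal/mol; both barriers are in electronic energy in the gas phase. The next case has the same basis set again: from B3LYP-D3(BJ)/def2-SVP to ωB97X-D/def2-SVP//B3LYP-D3(BJ)/def2-SVP the barrier, counted from the reactant at its lowest located minimum, moves by 0.5 kcal/mol: the two values count as about the same; both barriers are in electronic energy in the gas phase.

B: What happens when that functional gets another basis set?

A: From B3LYP-D3(BJ)/def2-SVP to ωB97X-D/def2-TZVP//B3LYP-D3(BJ)/def2-SVP the barrier, counted from the reactant at its lowest located minimum, rises by 2.0 kcal/mol; both barriers are in electronic energy in the gas phase.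

B: One level remains.

A: From B3LYP-D3(BJ)/def2-SVP to M06-2X/6-311+G(d,p)//B3LYP-D3(BJ)/def2-SVP the barrier, counted from the reactant at its lowest located minimum, rises by 1.9 kcal/mol; both barriers are in electronic energy in the gas phase.

B: Now the barriers themselves, in that order, beginning at the level of the geometry.

A: H2 passes between C2 and C7 over a 2.3 kcal/mol barrier in electronic energy above the reactant at its lowest located minimum at B3LYP-D3(BJ)/def2-SVP in the gas phase. Next comes a 3.0 kcal/mol barrier in electronic energy above the reactant at its lowest located minimum at B3LYP/6-31G(d)//B3LYP-D3(BJ)/def2-SVP in the gas phase. The same saddle point then carries a 1.1 kcal/mol barrier in electronic energy above the reactant at its lowest located minimum at PBE0-D3(BJ)/def2-SVP//B3LYP-D3(BJ)/def2-SVP in the gas phase. The following level gives a 2.8 kcal/mol barrier in electronic energy above the reactant at its lowest located minimum at ωB97X-D/def2-SVP//B3LYP-D3(BJ)/def2-SVP in the gas phase. After it stands a 4.3 kcal/mol barrier in electronic energy above the reactant at its lowest located minimum at ωB97X-D/def2-TZVP//B3LYP-D3(BJ)/def2-SVP in the gas phase. The list closes with a 4.2 kcal/mol barrier in electronic energy above the reactant at its lowest located minimum at M06-2X/6-311+G(d,p)//B3LYP-D3(BJ)/def2-SVP in the gas phase.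

B: And between the two ends of the step, in the same order?

A: The step from ylide to diene has a reaction energy that comes to -27.4 kcal/mol in electronic energy between the reactant and the product, each at its lowest located minimum at B3LYP-D3(BJ)/def2-SVP in the gas phase. Next comes a reaction energy that comes to -28.2 kcal/mol in electronic energy between the reactant and the product, each at its lowest located minimum at B3LYP/6-31G(d)//B3LYP-D3(BJ)/def2-SVP in the gas phase. The two following levels give a reaction energy that comes to -27.3 kcal/mol in electronic energy between the reactant and the product, each at its lowest located minimum at PBE0-D3(BJ)/def2-SVP//B3LYP-D3(BJ)/def2-SVP in the gas phase and a reaction energy that comes to -30.9 kcal/mol in electronic energy between the reactant and the product, each at its lowest located minimum at ωB97X-D/def2-SVP//B3LYP-D3(BJ)/def2-SVP in the gas phase. The remaining two give a reaction energy that comes to -31.0 kcal/mol in electronic energy between the reactant and the product, each at its lowest located minimum at ωB97X-D/def2-TZVP//B3LYP-D3(BJ)/def2-SVP in the gas phase and a reaction energy that comes to -32.1 kcal/mol in electronic energy between the reactant and the product, each at its lowest located minimum at M06-2X/6-311+G(d,p)//B3LYP-D3(BJ)/def2-SVP in the gas phase.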